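`COB(OC)[C:10]1=[CH:1][C@@H:2]2[C:5](C(F)(F)F)=[CH:9][C@H:8]1[C:4](=O)[O:6]2`

Which bonds change when C8-C4 and C2-O6 break in `COB(OC)[C:10]1=[CH:1][C@@H:2]2[C:5](C(F)(F)F)=[CH:9][C@H:8]1[C:4](=O)[O:6]2>>O=[C:4]=[O:6].COB(OC)[c:10]1[cH:8][cH:9][c:5](C(F)(F)F)[cH:2][cH:1]1`, and what stands on each side of the arrow?

As drawn, from left to right, this step is a retro-Diels-Alder loss of carbon dioxide from the bicyclic adduct of a 2-pyrone and an alkyne.

Let us take the left side of the arrow. It holds one molecule, `COB(OC)[C:10]1=[CH:1][C@H:2]2[O:6][C:4](=O)[C@@H:8]1[CH:9]=[C:5]2C(F)(F)F`, a bicycle in which a six-membered carbon ring is spanned by a two-atom ester bridge. That bridge consists of the carbonyl carbon C4 and the ring oxygen O6, and it is tied to the carbon ring at C8 through C8-C4 and at C2 through C2-O6. Both of these bonds break. The right side holds two molecules. C4 and O6 end up in carbon dioxide, `O=[C:4]=[O:6]`, where O6-C4 rises to a double bond. The carbon ring ends up as the benzene ring of `COB(OC)c1ccc(C(F)(F)F)cc1`. No bond forms between atoms that were unbonded on the left side.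

Inside the carbon ring, the reactant has two drawn double bonds, C10-C1 and C9-C5. In the benzene ring, C8-C9, C8-C10, C5-C2 and C2-C1 gain double-bond character. C8 and C2, the two carbons that lose the bridge, each hold one hydrogen. C10, the ring neighbour of C8, carries the dimethoxyboryl group. C5, the ring neighbour of C2, carries the trifluoromethyl group. In the benzene ring, C10 and C5 stand opposite each other.

For both reaction energies the reactant side's energy is taken off the product side's: a difference between the separate, relaxed molecules of the two sides; throughout this class one molecule becomes two; the geometries, the harmonic frequencies and the energies all come from one level, B3LYP-D3(BJ)/def2-SVP in the gas phase; 298.15 K, every species an ideal gas at 1 atm.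

In electronic energy the reaction energy is -44.9 kcal/mol, in free energy -58.6 kcal/mol: this step's correction comes to -13.7 kcal/mol.

-12.5 kcal/mol is the entropy term by itself: splitting one molecule into two trades vibration for translation and rotation; beside the entropy term stands -1.2 kcal/mol of zero-point energy and thermal enthalpy.

Over all 8,144 computed steps in which one molecule becomes two, whatever their class, none larger than 24 non-hydrogen atoms, the corrections have their median at -15.1 kcal/mol; -17.1 kcal/mol to -13.3 kcal/mol holds four in five; for a similar step of a class not counted here: take 15.1 kcal/mol off its electronic reaction energy; margin 2.0 kcal/mol. That margin comes from the steps counted, most of which lose a small molecule, and does not hold for every class: many steps that split a molecule take off about 18 kcal/mol.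

The 367 steps counted for this class have their median correction at -13.5 kcal/mol, and four in five of the corrections lie between -14.4 kcal/mol and -12.9 kcal/mol; the step told here stands inside that range.

The class's rule gives a further step's reaction energy in free energy as its electronic reaction energy less 13.5 kcal/mol, give or take 0.9 kcal/mol, that range's farthest reach from its median; such a margin covers the correction alone and says nothing of how accurate either reaction energy is.

Worked on this step, the rule by the count of molecules gives -60.0 kcal/mol; computed: -58.6 kcal/mol; 1.4 kcal/mol apart, inside the count's margin of 2.0 kcal/mol.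

By the class's rule the estimate is -44.9 kcal/mol less 13.5 kcal/mol, or -58.4 kcal/mol: a gap of 0.2 kcal/mol to the computed -58.6 kcal/mol, inside that rule's margin of 0.9 kcal/mol; the nearer estimate is the class's.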